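`[H]/N=[CH:1]\[C:5](=[O:8])[NH:7]O`

Three bonds have to be made or broken, N7-C1, C5-C1 and N7-C5, in `[H]/N=[CH:1]\[C:5](=[O:8])[NH:7]O>>[O+:8]#[C-:5].[H]/N=[CH:1]\[NH:7]O`. What changes in this step is this: a carbon-nitrogen bond forms, a carbon-carbon bond breaks, a carbon-nitrogen bond breaks and a carbon-oxygen double bond becomes a triple bond; the class of this step holds steps that start from one molecule, taken from a public data set and computed anew, that share one pattern of such changes with it. The sorting looks at the changing bonds and at which of them share an atom, at nothing beyond in the molecule; the members hold up to 10 non-hydrogen atoms. The one reactant, `[H]/N=[CH:1]\[C:5](=[O:8])[NH:7]O`, is an open chain of six non-hydrogen atoms. At one end stands an imine nitrogen bearing a hydrogen and double-bonded to C1. C1 carries one hydrogen and is joined by a single bond to C5. C5 is a carbonyl carbon with no hydrogen: it bears O8 as a double-bonded oxygen and has N7 as its third neighbour, and the centre of the chain is an amide. N7 carries one hydrogen and a hydroxyl group, which closes the chain at its other end. C5 stands between C1 and N7, the two atoms that are to be joined. N7-C1 forms as a new single bond, while C5-C1 breaks and N7-C5 breaks. C5-O8 rises to a triple bond. At the saddle point C1, C5 and N7 form a three-membered ring of reacting atoms, with O8 outside it. There are two products. One is carbon monoxide, `[C-:5]#[O+:8]`, with a formal positive charge on O8 and a formal negative charge on C5, each atom now bonded only to the other. The other, `[H]/N=[CH:1]\[NH:7]O`, holds the new N7-C1 bond: C1 now bears the imine nitrogen, its hydrogen and N7, and N7 bears C1, its hydrogen and the hydroxyl group. In this class one molecule passes through the saddle point; its barriers here are measured from the minimum at the reactant end of the path, at B3LYP-D3(BJ)/def2-SVP, on that level's own geometries and harmonic frequencies, the gas ideal at 1 atm, 298.15 K. To the electronic barrier are added the changes in zero-point energy and thermal enthalpy and the entropy term, which is minus the temperature times the change in entropy. For this step the calculation gives 80.7 kcal/mol in electronic energy and 76.7 kcal/mol in free energy: its correction is -4.0 kcal/mol. By itself the entropy term is -0.7 kcal/mol: on one molecule's way to the saddle point, translation and nearly all rotation stay as they were. Counted over 61 of the class's steps, the correction has a median of -2.4 kcal/mol; the middle four fifths reach from -3.4 kcal/mol to -1.4 kcal/mol; the step told here lies under that range. A margin of 1.0 kcal/mol around the electronic barrier less 2.4 kcal/mol took in at least four in five of these steps: keep it for a further step. Here: 80.7 kcal/mol less 2.4 kcal/mol leaves 78.3 kcal/mol, against 76.7 kcal/mol computed: 1.6 kcal/mol apart, outside the margin.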